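`NC(=O)C[C:5]([N:8]=[CH2:3])=[CH2:9]`

A methylene group carrying a primary amide stands on C5, the carbon that joins N8 and C9 in the reaction drawn as `NC(=O)C[C:5]([N:8]=[CH2:3])=[CH2:9]>>NC(=O)C[C-:5]1[N+:8](=[CH2:3])[CH2:9]1`. A class here gathers steps in which the same bonds change; in this step a carbon-nitrogen bond forms and a carbon-carbon double bond becomes a single bond; its fellow members are steps that start from one molecule, from a public data set, recomputed here. In the steps of one class the same bonds change and the same ones share an atom; the members have at most 10 non-hydrogen atoms. The reactant is an open chain with a nitrogen-containing diene unit of four atoms, C3, N8, C5 and C9, and it bears no formal charges. C3 is a terminal methylene carbon doubly bonded to N8, and N8, which carries no hydrogen, is singly bonded to C5. C5 also carries no hydrogen: its three neighbours are N8, the amide-bearing methylene group and C9, a second terminal methylene carbon, to which it is doubly bonded. The amide itself consists of a carbonyl carbon and a nitrogen with two hydrogens. In the step, the new bond C9-N8 forms, and C5-C9 drops to a single bond. The product contains a new three-membered ring made up of C5, N8 and C9. Within it, N8 has a double bond to C3 outside the ring and bears a formal positive charge, while C5 bears a formal negative charge. In this class one molecule passes through the saddle point; its barriers here are measured from the minimum at the reactant end of the path, at B3LYP-D3(BJ)/def2-SVP, gas phase, on that level's own geometries and harmonic frequencies. A barrier with zero-point energy is the electronic barrier plus the change in the energy that vibrations retain at absolute zero. For this step the calculation gives 64.8 kcal/mol in electronic energy and 62.6 kcal/mol with zero-point energy: its correction is -2.2 kcal/mol. Four in five of 77 counted steps of the class show a correction from -2.7 kcal/mol to -1.3 kcal/mol, median -2.0 kcal/mol; this step's correction lies inside that range. An estimate for a further step of the class: its electronic barrier with 2.0 kcal/mol taken off, give or take 0.7 kcal/mol; at least four counted steps in five bear that out. What the median correction gives here, 62.8 kcal/mol, misses the computed 62.6 kcal/mol by 0.2 kcal/mol: inside the margin.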